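The question: how high is the barrier of the step `N#C/[CH:1]=[CH:5]/[CH:2]=[CH2:6].O=[N+]([O-])[C:4]#[C:3]C(F)(F)F>>N#C[C@@H:1]1[CH:5]=[CH:2][CH2:6][C:4]([N+](=O)[O-])=[C:3]1C(F)(F)F`, and what exactly does that one number stand for?

Two bonds have to be made, C6-C4 and C1-C3. C6 is the methylene end of the chain and C1 is the carbon that carries the cyano group, while C4 carries the nitro group and C3 the trifluoromethyl group. C1 and C6 are the two ends of one chain and C3 and C4 are neighbours, so a ring of six carbons closes. No bond is drawn as breaking outright. Within that ring, C5-C1 and C6-C2 each drop to a single bond, C2-C5 rises to a double bond, and C4-C3 drops to a double bond. As drawn, from left to right, this step is a Diels-Alder reaction with an alkyne as the dienophile.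

Which kind of energy does a quoted barrier belong to, how far apart do the kinds lie, and from which starting point is the count made?

Unless something else is named, an energy here is an electronic energy at ωB97M-V/def2-TZVP on geometries from B3LYP-D3(BJ)/def2-SVP in the gas phase and a barrier is counted from the separated molecules. Starting from the bare electronic energy, the calculation finds a 13.4 kcal/mol barrier above the separated molecules, in electronic energy at ωB97M-V/def2-TZVP//B3LYP-D3(BJ)/def2-SVP in the gas phase. Zero-point energy comes next, and the step then has a 14.5 kcal/mol barrier above the separated molecules, in electronic energy with zero-point energy at ωB97M-V/def2-TZVP//B3LYP-D3(BJ)/def2-SVP in the gas phase.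

The enthalpy of activation is the enthalpy of the transition state minus the enthalpy of the species from which the count starts. For this step the computed value is a 14.0 kcal/mol barrier above the separated molecules, in enthalpy at ωB97M-V/def2-TZVP//B3LYP-D3(BJ)/def2-SVP in the gas phase. Free energy brings a 28.1 kcal/mol barrier above the separated molecules, in free energy (harmonic, 1 atm) at ωB97M-V/def2-TZVP//B3LYP-D3(BJ)/def2-SVP in the gas phase. A separate treatment of the low modes leads to a 28.7 kcal/mol barrier above the separated molecules, in free energy (low modes after Grimme, 1 atm) at ωB97M-V/def2-TZVP//B3LYP-D3(BJ)/def2-SVP in the gas phase. The standard state is the remaining choice: the harmonic treatment comes out at a 26.2 kcal/mol barrier above the separated molecules, in free energy (harmonic, 1 M) at ωB97M-V/def2-TZVP//B3LYP-D3(BJ)/def2-SVP in the gas phase, and the treatment of the low modes comes out at a 26.8 kcal/mol barrier above the separated molecules, in free energy (low modes after Grimme, 1 M) at ωB97M-V/def2-TZVP//B3LYP-D3(BJ)/def2-SVP in the gas phase.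

All of these start from the separated molecules. The other starting point is the complex that the two molecules form at the reactant end of the path. Counted from there, the same saddle point stands at a 15.4 kcal/mol barrier above the complex of the two partners, in electronic energy at ωB97M-V/def2-TZVP//B3LYP-D3(BJ)/def2-SVP in the gas phase. The free-energy counterpart is a 17.6 kcal/mol barrier above the complex of the two partners, in free energy (low modes after Grimme, 1 M) at ωB97M-V/def2-TZVP//B3LYP-D3(BJ)/def2-SVP in the gas phase.

How far apart do the two zeros lie? Counted from the complex of the two partners the barrier in electronic energy at B3LYP-D3(BJ)/def2-SVP in the gas phase is 3.7 kcal/mol higher than counted from the separated molecules. The depth of the complex is no sharp number here: in a double-zeta basis close partners borrow each other's basis functions, and that lowers both the complex and the transition state by a few kcal/mol against the separated molecules.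

Where does the step lead? The path has a reaction energy of -72.8 kcal/mol between the minima at the two ends of the path, in electronic energy at B3LYP-D3(BJ)/def2-SVP in the gas phase. The step shows a reaction energy of -75.7 kcal/mol between the minima at the two ends of the path, in electronic energy at ωB97M-V/def2-TZVP//B3LYP-D3(BJ)/def2-SVP in the gas phase.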